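The question is which numbers can be quoted as the barrier of this one saddle point, and what separates them.

The reaction as drawn is `CC(C)[N:4]=[N+:8]=[N-:7].C[C:9](C)=[CH:1]OC(F)(F)F>>CC(C)[N:4]1[N:8]=[N:7][C@H:1](OC(F)(F)F)[C:9]1(C)C`. In the azide, N4 carries the isopropyl group, N8 is the middle nitrogen of the chain with its formal positive charge, and N7 is the terminal nitrogen with its formal negative charge. In the alkene, C9 carries two methyl groups, while C1 carries one hydrogen and an oxygen that bears the trifluoromethyl group. The new bonds are N4-C9 and N7-C1, and C9-C1 and N4-N8 each drop to a single bond. The product holds a five-membered ring of three nitrogens and two carbons.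

As drawn, from left to right, this step is a 1,3-dipolar cycloaddition of an azide to an alkene.

How high does the saddle point lie above the separated molecules? How far does that number move with the kind of energy, and how far with the level of theory?

For the reference value, unless the sentence names something else, read every energy as electronic energy at ωB97M-V/def2-TZVP on geometries from B3LYP-D3(BJ)/def2-SVP in the gas phase and every barrier as measured from the separated molecules. The calculation then assigns the step a barrier of 22.9 kcal/mol above the separated molecules, in electronic energy at ωB97M-V/def2-TZVP//B3LYP-D3(BJ)/def2-SVP in the gas phase.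

Bare electronic energy is the starting kind on this route. Zero-point energy is the vibrational energy that a molecule keeps even in its lowest vibrational state. Adding that term gives the step a barrier of 23.7 kcal/mol above the separated molecules, in electronic energy with zero-point energy at ωB97M-V/def2-TZVP//B3LYP-D3(BJ)/def2-SVP in the gas phase. The barrier, counted from the separated molecules, moves by 0.8 kcal/mol when electronic energy with zero-point energy takes the place of electronic energy at B3LYP-D3(BJ)/def2-SVP in the gas phase: the two values count as about the same.

Enthalpy is the next kind, and here the step has a barrier of 23.3 kcal/mol above the separated molecules, in enthalpy at ωB97M-V/def2-TZVP//B3LYP-D3(BJ)/def2-SVP in the gas phase. The barrier, counted from the separated molecules, moves by 0.4 kcal/mol when enthalpy takes the place of electronic energy at B3LYP-D3(BJ)/def2-SVP in the gas phase: the two values count as about the same.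

Free energy comes after that, and the step now has a barrier of 36.7 kcal/mol above the separated molecules, in free energy (harmonic, 1 atm) at ωB97M-V/def2-TZVP//B3LYP-D3(BJ)/def2-SVP in the gas phase. The barrier, counted from the separated molecules, rises by 13.8 kcal/mol when free energy (harmonic, 1 atm) takes the place of electronic energy at B3LYP-D3(BJ)/def2-SVP in the gas phase. The treatment of the low modes is a further choice, and it brings a barrier of 37.6 kcal/mol above the separated molecules, in free energy (low modes after Grimme, 1 atm) at ωB97M-V/def2-TZVP//B3LYP-D3(BJ)/def2-SVP in the gas phase. The standard state is the last choice of this kind, and it brings a barrier of 34.8 kcal/mol above the separated molecules, in free energy (harmonic, 1 M) at ωB97M-V/def2-TZVP//B3LYP-D3(BJ)/def2-SVP in the gas phase and a barrier of 35.7 kcal/mol above the separated molecules, in free energy (low modes after Grimme, 1 M) at ωB97M-V/def2-TZVP//B3LYP-D3(BJ)/def2-SVP in the gas phase.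

Now the structures stay fixed and the level of theory alone varies. What does each level give? In the calculation, one set of structures, the saddle point and the minima on both sides as optimised at B3LYP-D3(BJ)/def2-SVP, gives a barrier in electronic energy above the separated molecules in the gas phase of 16.7 kcal/mol at B3LYP-D3(BJ)/def2-SVP, 24.7 kcal/mol at B3LYP/6-31G(d), 15.9 kcal/mol at B3LYP-D3(BJ)/6-31G(d), 21.3 kcal/mol at B3LYP-D3(BJ)/def2-TZVP and 22.9 kcal/mol at ωB97M-V/def2-TZVP.

Each of the other levels can also be set beside the level of the geometries themselves. Three such comparisons stand on this one saddle point. For the first, set against B3LYP-D3(BJ)/def2-SVP, B3LYP/6-31G(d)//B3LYP-D3(BJ)/def2-SVP raises the barrier, counted from the separated molecules, by 8.0 kcal/mol; both barriers are in electronic energy in the gas phase. For the second, set against B3LYP-D3(BJ)/def2-SVP, B3LYP-D3(BJ)/6-31G(d)//B3LYP-D3(BJ)/def2-SVP moves the barrier, counted from the separated molecules, by 0.8 kcal/mol: the two values count as about the same; both barriers are in electronic energy in the gas phase. For the third, set against B3LYP-D3(BJ)/def2-SVP, B3LYP-D3(BJ)/def2-TZVP//B3LYP-D3(BJ)/def2-SVP raises the barrier, counted from the separated molecules, by 4.6 kcal/mol; both barriers are in electronic energy in the gas phase.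

Where does the step lead? The path closes with a reaction energy that comes to -19.4 kcal/mol between the minima at the two ends of the path, in electronic energy at B3LYP-D3(BJ)/def2-SVP in the gas phase. It also carries a reaction energy that comes to -24.4 kcal/mol between the minima at the two ends of the path, in electronic energy at ωB97M-V/def2-TZVP//B3LYP-D3(BJ)/def2-SVP in the gas phase.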